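In `C=[C:1]=[CH:8][C:4](C)(N)[CH:9]=O` and `C=[C:1]=[CH:8][C:4](C)(O)[CH:9]=O` the carbon C4 carries four groups: a methyl group, the formyl carbon C9, the allene carbon C8 and the group that varies. That group is an amino group in the amino member and a hydroxy group in the hydroxy member. Next to C8 stands C1, the central allene carbon, with a methylene end beyond it. In `C=[C:1]=[CH:8][C:4](C)(N)[CH:9]=O>>C=[C:1]([CH:9]=O)/[CH:8]=[C:4](/C)N` the formyl carbon C9 moves from C4 to C1, and the hydroxy member makes the same shift. C1-C9 forms and C4-C9 breaks. C4-C8 rises to a double bond and C1-C8 drops to a single bond. The reacting atoms C1, C8, C4 and C9 form a ring of four atoms at the transition state. The varied group stands directly on C4, an atom that loses its bond to C9.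

From these structures the forecaster reasoned that C4 would turn electron-deficient at the transition state, since the departing formyl group would take the electron density of its carbonyl carbon along. A lone pair on the varied group should feed that centre directly. The forecaster argued that the nitrogen lone pair would be higher in energy and more polarizable than the oxygen lone pair, and that it would donate better. The forecaster expected the lower barrier for the amino member. It reasoned that nothing around the molecule would screen the charge on C4, and it guessed a figure for the gap between the two barriers. The level is ωB97M-V/def2-TZVP//B3LYP-D3(BJ)/def2-SVP in the gas phase and the energies are given in electronic energy, unless something else is named; a barrier is counted from the minimum at the reactant end of the path. On the direction of the effect, the blind forecast that the amino member would have the lower barrier holds: the barrier in electronic energy above the minimum at the reactant end of the path at ωB97M-V/def2-TZVP//B3LYP-D3(BJ)/def2-SVP in the gas phase for the hydroxy member, 56.8 kcal/mol, is higher than that for the amino member, 54.7 kcal/mol. The blind forecast of 4.0 kcal/mol for the gap by which the amino member would lie below the other, both barriers taken in electronic energy above the minimum at the reactant end of the path at ωB97M-V/def2-TZVP//B3LYP-D3(BJ)/def2-SVP in the gas phase, came out 1.9 kcal/mol too large, which counts as a hit. From the amino member to the hydroxy member, the barrier in electronic energy above the minimum at the reactant end of the path at ωB97M-V/def2-TZVP//B3LYP-D3(BJ)/def2-SVP in the gas phase of the hydroxy member lies 2.1 kcal/mol above that of the amino member.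

Bond orders are Wiberg bond orders in the IAO basis and charges are IAO charges, at B3LYP-D3(BJ)/def2-SVP. At each transition state the two bonds to compare are C4-C9, which breaks at the carbon with the varied group, and C1-C9, which forms at the central allene carbon. At the transition state of the amino member, C4-C9 is further along than C1-C9, and at the transition state of the hydroxy member, C4-C9 is further along than C1-C9. The two members are about the same in the mean share of their change in bond order that the two forming and breaking bonds have made, the charge on C9 and the charge on C1, all at the transition state. The two members part at C4 itself: the charge on C4 at the transition state of the amino member, 0.13 e, is more negative than that at the transition state of the hydroxy member, 0.20 e. The evenness of the bond changes is a second point of contrast, and here the synchronicity at the transition state of the amino member, 0.62, is smaller than that at the transition state of the hydroxy member, 0.70. Along the path, the transition state is central in both members. For the whole step, the reaction energy in electronic energy between the minima at the two ends of the path at ωB97M-V/def2-TZVP//B3LYP-D3(BJ)/def2-SVP in the gas phase for the amino member, -22.9 kcal/mol, is lower than that for the hydroxy member, -21.0 kcal/mol. The calculation also gives the amino member a barrier for the amino member of 48.4 kcal/mol in electronic energy above the minimum at the reactant end of the path at B3LYP-D3(BJ)/def2-SVP in the gas phase. The same structures give the hydroxy member a barrier for the hydroxy member of 51.5 kcal/mol in electronic energy above the minimum at the reactant end of the path at B3LYP-D3(BJ)/def2-SVP in the gas phase.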